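Read from the structures as drawn, the diene `Cl[C:5]1=[CH:2]C[CH:8]=[CH:3]1` is a five-membered carbocycle with a chlorine on C5, one of the two inner carbons of the diene unit. C2 and C8, the outer carbons, are both joined to the ring's one methylene group. The partner `[CH2:6]=[CH:9]C(N)=O` carries a primary amide group on C9, while C6 is an unsubstituted methylene end. With labels the step is `Cl[C:5]1=[CH:2]C[CH:8]=[CH:3]1.NC(=O)[CH:9]=[CH2:6]>>NC(=O)[C@@H:9]1[C@@H:2]2C[C@@H:8]([CH:3]=[C:5]2Cl)[CH2:6]1`.

Two bonds form, C2-C9 and C8-C6. C2-C5 drops to a single bond, C3-C8 drops to a single bond, and C9-C6 drops to a single bond, whereas C5-C3 rises to a double bond. The product `NC(=O)[C@H:9]1[CH2:6][C@@H:8]2[CH:3]=[C:5](Cl)[C@H:2]1C2` is bicyclic, with the amide-bearing C9 attached to C2, the neighbour of the chlorinated carbon. At the saddle point the reacting atoms form a ring of six atoms, the arrangement is exo, and the diene is s-cis.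

The saddle point and the minima on both sides were optimised at B3LYP-D3(BJ)/def2-SVP; the other levels considered are single points on those geometries. Two questions remain open for this case. By how much does the barrier differ once the energy is evaluated at another level? And what are the barriers themselves? A convention is needed at this point: unless something else is named, an energy here is an electronic energy at B3LYP-D3(BJ)/def2-SVP in the gas phase, and a barrier is counted from the separated molecules.

The shifts are taken before the absolute values. For the level that comes next, going from B3LYP-D3(BJ)/def2-SVP to M06-2X/6-31G(d)//B3LYP-D3(BJ)/def2-SVP, in electronic energy in the gas phase, raises the barrier, counted from the separated molecules, by 1.8 kcal/mol. For the remaining level, going from B3LYP-D3(BJ)/def2-SVP to ωB97X-D/def2-TZVP//B3LYP-D3(BJ)/def2-SVP, in electronic energy in the gas phase, raises the barrier, counted from the separated molecules, by 8.1 kcal/mol. These statements concern this one saddle point and these levels only, and nothing is shown beyond that.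

As for the barriers in the same order of levels, on the geometries optimised at B3LYP-D3(BJ)/def2-SVP, the saddle point's and those of the minima on both sides, the barrier in electronic energy above the separated molecules in the gas phase comes to 6.5 kcal/mol at B3LYP-D3(BJ)/def2-SVP, 8.3 kcal/mol at M06-2X/6-31G(d) and 14.6 kcal/mol at ωB97X-D/def2-TZVP.

The reaction energies are treated apart. At the geometry's own level the calculation gives a -30.5 kcal/mol reaction energy in electronic energy between the separate, relaxed molecules of the two sides at B3LYP-D3(BJ)/def2-SVP in the gas phase. The next single point yields a -36.2 kcal/mol reaction energy in electronic energy between the separate, relaxed molecules of the two sides at M06-2X/6-31G(d)//B3LYP-D3(BJ)/def2-SVP in the gas phase. The remaining one yields a -30.5 kcal/mol reaction energy in electronic energy between the separate, relaxed molecules of the two sides at ωB97X-D/def2-TZVP//B3LYP-D3(BJ)/def2-SVP in the gas phase.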